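`c1coc([C:9]([O:2][CH2:4][C:8]#[CH:1])=[CH2:5])c1`

Start with what hangs on the reacting atoms. C9 carries a furan ring, bonded through the ring carbon next to the furan oxygen. C9 also holds O2 and is doubly bonded to the methylene end C5. From O2 a methylene, C4, leads to the alkyne carbon C8, and the alkyne ends in C1, which bears a hydrogen. The step as drawn: `c1coc([C:9]([O:2][CH2:4][C:8]#[CH:1])=[CH2:5])c1>>c1coc([C:9](=[O:2])[CH2:5][CH:1]=[C:8]=[CH2:4])c1`.

The step drawn here, read from left to right, is a propargyl Claisen-type [3,3]-sigmatropic rearrangement to an allene.

Reading the two sides against each other: C5-C1 forms and O2-C4 breaks. C9-O2 rises to a double bond and C5-C9 drops to a single bond. C8-C1 drops to a double bond and C4-C8 rises to a double bond. At the transition state the reacting atoms C5, C9, O2, C4, C8 and C1 form a ring of six atoms.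

The forecaster reasoned that swapping a carbon-oxygen single bond and a carbon-carbon double bond for a strong carbon-oxygen double bond and a carbon-carbon single bond should release energy. It expected further help from the carbonyl conjugating with the furan in the product. The forecaster judged that turning the alkyne into an allene would cost something. The conjugation of the reactant's double bond with the furan would count against the product as well. On balance the step should run clearly downhill. The forecaster thought the linear alkyne would make the ring harder to close and raise the barrier a little. The furyl group on C9 should ease the partial positive character at C9 and the oxygen.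

Convention, so I don't mix things up later: unless something else is named, an energy here is an electronic energy at ωB97M-V/def2-TZVP on geometries from B3LYP-D3(BJ)/def2-SVP in the gas phase, and a barrier is counted from the reactant at its lowest located minimum. The bare climb comes to a 28.7 kcal/mol barrier in electronic energy above the reactant at its lowest located minimum at ωB97M-V/def2-TZVP//B3LYP-D3(BJ)/def2-SVP in the gas phase. For the height of the saddle point, the blind forecast of 32.0 kcal/mol for the barrier in electronic energy above the reactant at its lowest located minimum at ωB97M-V/def2-TZVP//B3LYP-D3(BJ)/def2-SVP in the gas phase was 3.3 kcal/mol too high.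

Now the kinds of energy, one at a time. Zero-point energy brings a 27.5 kcal/mol barrier in electronic energy with zero-point energy above the reactant at its lowest located minimum at ωB97M-V/def2-TZVP//B3LYP-D3(BJ)/def2-SVP in the gas phase. Enthalpy gives a 27.1 kcal/mol barrier in enthalpy above the reactant at its lowest located minimum at ωB97M-V/def2-TZVP//B3LYP-D3(BJ)/def2-SVP in the gas phase. The free energy of activation is the free-energy difference between the saddle point and the reactant, the quantity that enters the rate constant in transition-state theory. The harmonic treatment gives a 28.4 kcal/mol barrier in free energy (harmonic, 1 atm) above the reactant at its lowest located minimum at ωB97M-V/def2-TZVP//B3LYP-D3(BJ)/def2-SVP in the gas phase. Its counterpart for the other standard state is a 28.4 kcal/mol barrier in free energy (harmonic, 1 M) above the reactant at its lowest located minimum at ωB97M-V/def2-TZVP//B3LYP-D3(BJ)/def2-SVP in the gas phase. The low-mode treatment gives a 28.3 kcal/mol barrier in free energy (low modes after Grimme, 1 atm) above the reactant at its lowest located minimum at ωB97M-V/def2-TZVP//B3LYP-D3(BJ)/def2-SVP in the gas phase. With the standard state changed there too, the entry is a 28.3 kcal/mol barrier in free energy (low modes after Grimme, 1 M) above the reactant at its lowest located minimum at ωB97M-V/def2-TZVP//B3LYP-D3(BJ)/def2-SVP in the gas phase.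

Then the zero of the count. The reactant end of the path is a starting point of its own, and from there the calculation has a 25.7 kcal/mol barrier in electronic energy above the minimum at the reactant end of the path at ωB97M-V/def2-TZVP//B3LYP-D3(BJ)/def2-SVP in the gas phase.

Last, where the step leads. The path ends with a reaction energy of -27.8 kcal/mol in electronic energy between the minima at the two ends of the path at ωB97M-V/def2-TZVP//B3LYP-D3(BJ)/def2-SVP in the gas phase. Its companion is a reaction energy of -29.8 kcal/mol in electronic energy between the minima at the two ends of the path at B3LYP-D3(BJ)/def2-SVP in the gas phase. The third figure is a reaction energy of -25.6 kcal/mol in electronic energy between the separate, relaxed molecules of the two sides at ωB97M-V/def2-TZVP//B3LYP-D3(BJ)/def2-SVP in the gas phase. The blind forecast of -14.0 kcal/mol for the reaction energy in electronic energy between the separate, relaxed molecules of the two sides at ωB97M-V/def2-TZVP//B3LYP-D3(BJ)/def2-SVP in the gas phase was 11.6 kcal/mol too high.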